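Study note on one step, for later: `[c:4]1(O)cc(C(n2ncnc2)c2cccc(c2)O)c[cH:5][cH:2]1.[CH3:3]>>[CH3:3][C@H:2]1[C:4](C=C(C=[CH:5]1)[C@@H](n1cncn1)c1cccc(O)c1)O`. On seeing these structures the forecaster thought that a methyl radical bonding at C2 would turn that carbon tetrahedral. The forecaster reasoned that spin would spread over C4, C5 and the para ring carbon in the product. The change drawn is an attack of a small carbon radical on a carbon of a six-membered aromatic ring. As drawn, one bond forms, C2-C3, and C4-C2 and C2-C5 each drop to a single bond. C2 carries hydrogen in the substrate, and C4 carries the hydroxyl group.

The forecaster judged that the new carbon-carbon sigma bond would outweigh the loss to the ring, and it expected an exothermic step. The forecaster assumed small polar effects from a nearly neutral methyl radical. The hydroxyl group on C4 should stabilise spin through its lone pair and should lower the barrier slightly. The benzylic substituent para to C2 should offer mild stabilisation too. The forecaster judged the triazole and the second phenol ring too remote to interfere at C2. Dispersion attraction between the incoming radical and the large substrate might lower the energy a little as well. The forecaster inferred a barrier from these effects. The forecaster reasoned that an exothermic step should have an early transition state, with the forming C2-C3 bond long. The forecaster guessed a length for that bond from this.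

On to the calculation. The origin of both geometries and energies is OrbMol v2, which is a neural network potential. The zero is the separate molecules, with gas-phase electronic energy. On energy, the methyl radical meets a barrier of 7.2 kcal/mol. The blind forecast of 7.0 kcal/mol for the barrier lay 0.2 kcal/mol too low. For the step as a whole there is a reaction energy of -19.0 kcal/mol between the separated, relaxed molecules of the two sides. The barrier rests on one starting conformer.

Now the geometry, with the two ring bonds at C2. These bonds show C4-C2 of length 1.39 Å in the path's first minimum, beside C2-C5 at 1.39 Å at the reactant end of the path. Next comes C4-C2 measuring 1.41 Å in the transition state, beside a C2-C5 length of 1.41 Å at the saddle. Then there is C4-C2 measuring 1.49 Å at the path's product end, beside C2-C5 at 1.50 Å at the end of the path. The new bond has C2-C3 of length 1.54 Å at the path's product end. Against that stands C2-C3 measuring 2.20 Å at the saddle point. The guess of 2.29 Å for C2-C3 proved 0.09 Å too long. The potential was trained to match ωB97M-V/def2-TZVPD. The energy of the separated reactants was raised by four tenths of a kcal/mol, a shift fitted to DFT on related steps.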